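`C/[CH:9]=[N+:2](/C)[O-:8].CN(C)C(=O)C[C:4]#[CH:6]`

Let us start with what has to change: two bonds have to be made, C9-C4 and O8-C6, and the drawing breaks neither of the old links outright. C9-N2 drops to a single bond, and C4-C6 drops to a double bond. We write the reaction on the board: `C/[CH:9]=[N+:2](/C)[O-:8].CN(C)C(=O)C[C:4]#[CH:6]>>CN(C)C(=O)C[C:4]1=[CH:6][O:8][N:2](C)[C@H:9]1C`. The step drawn here, read from left to right, is a 1,3-dipolar cycloaddition of a nitrone to an alkyne.

Let us read the left side slowly, atom by atom. In the nitrone `C/[CH:9]=[N+:2](/C)[O-:8]`, C9 carries a methyl group and a hydrogen and is double-bonded to N2. N2 carries a methyl group of its own and the formal positive charge, and O8, bonded to N2, carries the formal negative charge. In the alkyne `CN(C)C(=O)C[C:4]#[CH:6]`, C6 is the terminal carbon of the triple bond and keeps its hydrogen, while C4 carries the methylene group that leads on to the dimethylamide group.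

Now the right side, `CN(C)C(=O)C[C:4]1=[CH:6][O:8][N:2](C)[C@H:9]1C`. The product as drawn has a five-membered ring with one nitrogen, one oxygen and three carbons. Walking round it, we go from C9 to N2, from N2 to O8, from O8 to C6, from C6 to C4, and from C4 back to C9. The methylene arm stays on C4, right next to C9, and the formal charges on N2 and O8 are gone from the drawing.

Before we walk along the path, we agree on what the numbers mean. What follows is electronic energy at B3LYP-D3(BJ)/def2-SVP in the gas phase, with each barrier counted from the complex of the two partners, wherever nothing else is named. Bond orders are Wiberg bond orders in the IAO basis.

Now we put the chalk on two pairs of atoms, C9 with C4 and O8 with C6. Once 26% of the stretch of the path in which the bonds change lies behind, the electronic energy at B3LYP-D3(BJ)/def2-SVP in the gas phase has come to 15.9 kcal/mol above the complex of the two partners; C9-C4 measures 2.37 Å (bond order 0.17), O8-C6 measures 2.21 Å (0.20).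

Where does the transition state lie? The transition state comes at 41% of the stretch of the path in which the bonds change. At that point C9, N2, O8, C6 and C4 make up a ring of five atoms.

How high does it stand? The calculation gives a barrier of 18.3 kcal/mol at B3LYP-D3(BJ)/def2-SVP in the gas phase, in electronic energy, above the complex of the two partners. Beside it we write a barrier of 21.6 kcal/mol at ωB97M-V/def2-TZVP//B3LYP-D3(BJ)/def2-SVP in the gas phase, in electronic energy, above the complex of the two partners.

How far have the forming bonds come at the transition state, and does that count as early or late? Early or late is judged here by the bond orders: on average the two forming bonds have come 33% of their way at the transition state (early under 40%, late over 60%), which makes it early; the place on the way, in per cent of the stretch, is a second measure. Along the path the bonds change in one stage.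

Now the chalk goes back to C9-C4 and O8-C6, the two new bonds. Once 97% of the stretch of the path in which the bonds change lies behind, the electronic energy at B3LYP-D3(BJ)/def2-SVP in the gas phase has come to 27.2 kcal/mol below the complex of the two partners; C9-C4 measures 1.58 Å (bond order 0.93), O8-C6 measures 1.47 Å (0.98).

The path goes on beyond the point at 97% of that stretch: the energy there is still 11.0 kcal/mol above the minimum at the product end of the path. Across the step we have a -38.2 kcal/mol reaction energy at B3LYP-D3(BJ)/def2-SVP in the gas phase, in electronic energy, between the minima at the two ends of the path.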